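`C[C@@H:1]1[CH:2]=[C:8](C(F)(F)F)[CH2:3][C:5]1=[O:9]>>C/[CH:1]=[CH:2]/[C:8](C(F)(F)F)=[CH2:3].[C-:5]#[O+:9]`

`C[C@@H:1]1[CH:2]=[C:8](Cl)[CH2:3][C:5]1=[O:9]>>C/[CH:1]=[CH:2]/[C:8](Cl)=[CH2:3].[C-:5]#[O+:9]`

One class holds both reactions shown: taken from left to right as drawn, either one is a cheletropic loss of carbon monoxide from a cyclic ketone to a diene.

In both the trifluoromethyl member and the chloro member, the left-hand side is a single molecule: a five-membered ring of C1, C2, C8, C3 and C5, in which C5 is the carbonyl carbon bearing O9 and the ring double bond joins C2 and C8. The right-hand side of each holds two molecules: carbon monoxide, made up of C5 and O9, and an open-chain diene running C1, C2, C8, C3, with C3 as its methylene end. Two bonds break, C1-C5 and C3-C5, and the ring is gone with them. No bond on the right-hand side joins atoms that are unconnected on the left. C1-C2 rises to a double bond, and C8-C3 rises to a double bond, while C2-C8 drops to a single bond. C5-O9, drawn double on the left, is drawn triple on the right. C1 is a stereocentre on the left-hand side and an alkene carbon on the right.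

The one group that is changed is the substituent on C8: the trifluoromethyl group in one member, the chloro group in the other. C8 is itself an atom whose bonds change. On the left-hand side it lies in the ring next to C3, and on the right-hand side it is an inner carbon of the diene, between C2 and C3.

The reaction energies compared are electronic ones, for the gas phase; either member's reaction energy is a difference between the separate, relaxed molecules of the two sides: right-hand side less left-hand side; the same structures, those optimised at B3LYP-D3(BJ)/def2-SVP, are used at both levels; two reaction energies within 1.0 kcal/mol of each other are too close to call; otherwise the more negative one is named as the lower.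

At M06-2X/def2-TZVP the trifluoromethyl member shows a reaction energy of 22.1 kcal/mol, the chloro member one of 20.8 kcal/mol, so that the chloro member lies 1.3 kcal/mol lower.

At ωB97M-V/def2-TZVP, 24.2 kcal/mol is computed as the reaction energy of the trifluoromethyl member, 22.4 kcal/mol as that of the chloro member: the chloro member is lower in reaction energy by 1.8 kcal/mol.

On paper, the chloro member's reaction forwards and the trifluoromethyl member's backwards add up to an exchange, whose energy is the chloro member's reaction energy less the trifluoromethyl member's.

The trifluoromethyl member's reaction energy shifts by +2.1 kcal/mol between M06-2X/def2-TZVP and ωB97M-V/def2-TZVP; the chloro member's shifts by +1.6 kcal/mol; the difference reads -1.3 kcal/mol at M06-2X/def2-TZVP and -1.8 kcal/mol at ωB97M-V/def2-TZVP and so changes by 0.5 kcal/mol.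

In this class, where 320 pairs of 264 reactions are counted, by size, reaction energies shift by 1.8 kcal/mol in the median and differences change by 0.3 kcal/mol; eight in ten differences change by no more than 0.5 kcal/mol; 173 pairs can be ranked at M06-2X/def2-TZVP, and at ωB97M-V/def2-TZVP the ranking is unchanged in 154, reversed in none and lost, as too close, in 19; that count includes this pair.

For one more pair from the class, no correction is applied: the difference at M06-2X/def2-TZVP is taken over at ωB97M-V/def2-TZVP, and eight times out of ten that misses by 0.5 kcal/mol or less; the lower member stays the lower in 154 of 173 pairs that can be ranked; for a single reaction energy the median shift is 1.8 kcal/mol, two times the difference's 0.3 kcal/mol or more; whether either level is right in itself, these counts do not say.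

For this pair the rule is off by 0.5 kcal/mol, a miss within the 0.5 kcal/mol that covers eight pairs in ten; and the chloro member keeps the lower reaction energy from M06-2X/def2-TZVP to ωB97M-V/def2-TZVP.

How often such an estimate holds was counted on some computed cases of the class; for further cases it may hold less often.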